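The phenoxy member is drawn as `C[C:7]1=[C:3](Oc2ccccc2)[CH2:4]O[CH2:1]1>>C[c:7]1[c:3](Oc2ccccc2)[cH:4]o[cH:1]1.[H][H]`, the 3-cyanophenyl member as `C[C:7]1=[C:3](c2cccc(C#N)c2)[CH2:4]O[CH2:1]1>>C[c:7]1[c:3](-c2cccc(C#N)c2)[cH:4]o[cH:1]1.[H][H]`.

One class holds both reactions shown: taken from left to right as drawn, either one is a loss of dihydrogen from a five-membered ring (a 1,4-elimination across the ring).

Common to the phenoxy member and the 3-cyanophenyl member is a five-membered ring holding one oxygen atom and one double bond. On the left-hand side of each reaction stands a single molecule: the ring oxygen links two methylene carbons, C1 and C4, and the double bond joins C3 to C7, with a methyl group on C7. The right-hand side of each holds two molecules, the ring that has lost two hydrogens, and dihydrogen. The new bond is H4-H1, and the bonds H4-C4 and C1-H1 are lost. Within the ring, C4-C3 rises to a double bond, C7-C1 rises to a double bond, and C3-C7 drops to a single bond. The one group that differs is the substituent on C3: a phenoxy group, bonded through its oxygen, in the phenoxy member, and a 3-cyanophenyl group, bonded through a ring carbon, in the 3-cyanophenyl member. On each side of each reaction this group sits on C3, an atom of the bonds C4-C3 and C3-C7. It is next to C4, the carbon of H4-C4, and C7 stands between C3 and C1.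

Either member's reaction energy is a difference between the separate, relaxed molecules of the two sides: right-hand side less left-hand side; the four numbers rest on the structures optimised at B3LYP-D3(BJ)/def2-SVP; a difference of 1.0 kcal/mol or less is too close to call; above that, the lower reaction energy is the more negative or less positive one; what is compared throughout is the electronic reaction energy in the gas phase.

Taken at M06-2X/def2-TZVP, the reaction energy is 16.3 kcal/mol in the phenoxy member's case and 14.9 kcal/mol in the 3-cyanophenyl member's: the 3-cyanophenyl member is lower in reaction energy by 1.4 kcal/mol.

The phenoxy member's reaction energy at ωB97M-V/def2-TZVP amounts to 17.0 kcal/mol, the 3-cyanophenyl member's to 15.7 kcal/mol; the difference comes to 1.3 kcal/mol, and the lower value belongs to the 3-cyanophenyl member.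

The difference, the 3-cyanophenyl member's reaction energy less the phenoxy member's, is what a formal exchange would cost or give: the 3-cyanophenyl member's reaction forwards together with the phenoxy member's backwards.

The phenoxy member's reaction energy shifts by +0.7 kcal/mol between M06-2X/def2-TZVP and ωB97M-V/def2-TZVP; the 3-cyanophenyl member's shifts by +0.8 kcal/mol; the difference between the two changes by 0.1 kcal/mol, from -1.4 kcal/mol to -1.3 kcal/mol.

For this class the count runs over 213 pairs, which draw on 178 reactions: the median shift of a reaction energy is 1.3 kcal/mol in size, the median change of a difference 0.1 kcal/mol; eight in ten differences change by 0.2 kcal/mol or less; of 90 pairs with a lower member at M06-2X/def2-TZVP, that member is still the lower at ωB97M-V/def2-TZVP in 87, the other one in none, and the call is too close in 3; that count includes this pair.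

For one more pair from the class, carry the difference at M06-2X/def2-TZVP over unchanged; eight times out of ten the difference at ωB97M-V/def2-TZVP lies within 0.2 kcal/mol of that; the lower member stays the lower in 87 of 90 pairs that can be ranked; for a single reaction energy the median shift is 1.3 kcal/mol, two times the difference's 0.1 kcal/mol or more; the 0.2 kcal/mol reflects how the differences scatter, not how accurate either level is.

Carried over unchanged, this pair's difference would be off by 0.1 kcal/mol, within the 0.2 kcal/mol allowed; at M06-2X/def2-TZVP as at ωB97M-V/def2-TZVP, the lower reaction energy belongs to the 3-cyanophenyl member.

How often such an estimate holds was counted on some computed cases of the class; for further cases it may hold less often.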